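On seeing the two structures, the forecaster thought of a ring closure in which both new sigma bonds would be made in a single event. The drawn structures fix what has to happen. Partner A is `C/[CH:5]=[CH:9]/[CH:1]=[CH:3]/OC(C)=O`, which bears C1, C3, C5 and C9, and partner B is `[CH2:6]=[CH:2]C(=O)C(F)(F)F`, which bears C2 and C6. C3 carries the oxygen of the ester group and C5 carries a methyl group. C2 carries the trifluoroacetyl group, and C6 is a methylene end. C5-C2 forms and C3-C6 forms. C5-C9 drops to a single bond, C1-C3 drops to a single bond and C2-C6 drops to a single bond. C9-C1 rises to a double bond. The product is the six-membered ring `CC(=O)O[C@H]1C=C[C@@H](C)[C@H](C(=O)C(F)(F)F)C1`.

The forecaster reasoned that the trifluoroacetyl group would pull electron density out of the alkene of partner B. It reasoned that this should make a good pairing with a diene that it pictured as rich in electrons, so that the intrinsic climb should be low for this kind of ring closure. Against this, the forecaster argued that the ester oxygen would push density mainly toward the far terminus of the diene, and that this terminus should rather seek the methylene end. The forecaster concluded that the pairing of termini drawn here should cost something extra, and it expected the neighbouring methyl and acyl groups to add to that cost. For the geometry, the forecaster expected unequal progress of the two new bonds. It thought that the bond from the oxygen-bearing carbon to the methylene end would be the shorter of the two at the saddle point, and that the bond between the two substituted carbons would still be long. The forecaster assumed that the pi systems would remain largely intact there, so an early transition state was expected.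

The calculated geometry comes next. At the saddle point the reacting atoms form a ring of six atoms, in the exo arrangement with the trifluoroacetyl carbonyl group s-cis to the C2-C6 double bond. The optimised structure has C5-C2 at 2.72 Å at the transition state. For this contact, the forecast of 2.55 Å for C5-C2 came out 0.17 Å too short. The other new bond appears as C3-C6 at 1.98 Å. The forecast of 2.15 Å for C3-C6 came out 0.17 Å too long. At the end of the path the calculation finds C5-C2 at 1.55 Å at the product end of the path and C3-C6 at 1.53 Å.

How far have the bonds come in terms of electrons? Here charges are IAO charges and bond orders are Wiberg bond orders in the IAO basis, at B3LYP-D3(BJ)/def2-SVP. In the calculation, the bond order of C3-C6 at the transition state, 0.49, is larger than that of C5-C2, 0.18. Within the diene the saddle point shows C5-C9 with a bond order of 1.57 at the transition state, C1-C3 with a bond order of 1.36 and C9-C1 with a bond order of 1.35. The alkene of partner B is found as C2-C6 with a bond order of 1.38. As a measure of progress, on average the two forming bonds stand at 34% of their change in bond order. On the position of the saddle point along the path, the blind forecast that the transition state would be early holds: the transition state is early. Between the two molecules charge has moved: partner A has given up 0.21 e of charge at the transition state. Among the frontier orbitals, the gap from the HOMO of partner A to the LUMO of partner B at B3LYP-D3(BJ)/def2-SVP, 3.4 eV, is smaller than the gap from the HOMO of partner B to the LUMO of partner A at B3LYP-D3(BJ)/def2-SVP, 7.0 eV.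

The question of the energy remains. For what follows, the level is ωB97M-V/def2-TZVP//B3LYP-D3(BJ)/def2-SVP in the gas phase and the energies are given in electronic energy, unless something else is named; a barrier is counted from the separated molecules. Bending the two molecules into the shape of the saddle point has a price, and the electronic distortion energy of partner B at B3LYP-D3(BJ)/def2-SVP in the gas phase, 12.2 kcal/mol, is smaller than that of partner A, 20.3 kcal/mol. Set against this price is an electronic interaction energy of -25.1 kcal/mol between the two distorted partners at the transition state at B3LYP-D3(BJ)/def2-SVP in the gas phase. With the geometry's own method the climb comes out as a barrier of 7.5 kcal/mol in electronic energy above the separated molecules at B3LYP-D3(BJ)/def2-SVP in the gas phase. The ring closure as a whole has a reaction energy of -47.0 kcal/mol in electronic energy between the separate, relaxed molecules of the two sides at ωB97M-V/def2-TZVP//B3LYP-D3(BJ)/def2-SVP in the gas phase. The refined energies give a barrier of 15.8 kcal/mol in electronic energy above the separated molecules at ωB97M-V/def2-TZVP//B3LYP-D3(BJ)/def2-SVP in the gas phase. As to its height, the blind forecast of 15.0 kcal/mol for the barrier in electronic energy above the separated molecules at ωB97M-V/def2-TZVP//B3LYP-D3(BJ)/def2-SVP in the gas phase came out 0.8 kcal/mol too low, which counts as a hit.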